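`[CH:7]#[N+:4][S-:9].CCO[CH:8]=[C:5](C)C>>CCO[C@@H:8]1[S:9][N:4]=[CH:7][C:5]1(C)C`

`C[C:7]#[N+:4][S-:9].CCO[CH:8]=[C:5](C)C>>CCO[C@@H:8]1[S:9][N:4]=[C:7](C)[C:5]1(C)C`

Read from left to right, both reactions drawn here are of one class: each is a 1,3-dipolar cycloaddition of a nitrile sulfide to an alkene.

The single change between the two structures is at C7: the hydrogen member carries a hydrogen there, the methyl member a methyl group. The nitrile sulfide in each member is a chain of three atoms, with C7 triple-bonded to N4 and N4 singly bonded to S9, drawn with a positive charge on N4 and a negative charge on S9. The alkene is the same molecule in both members, with an ethoxy group and a hydrogen on C8 and two methyl groups on C5. Two bonds form, C7-C5 and S9-C8. Neither molecule comes apart: C7-N4 drops to a double bond and C5-C8 drops to a single bond. The changed group stands directly on a reacting atom, C7, which takes up the new bond to C5. Each product is a neutral five-membered ring of one sulfur, one nitrogen and three carbons. In that ring, S9 is bonded to N4 and C8, and C5 lies between C7 and C8 with its two methyl groups. The ethoxy group stays on C8, and C7 keeps its hydrogen in the hydrogen member and its methyl group in the methyl member.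

Both media use one set of geometries, optimised in the gas phase; for either member a barrier is the height above the separated molecules; every barrier below is an electronic energy at B3LYP-D3(BJ)/def2-SVP; gaps of 1.0 kcal/mol or less are left uncalled.

For the hydrogen member the barrier in the gas phase is 2.2 kcal/mol, for the methyl member it is 5.3 kcal/mol; the gap is 3.1 kcal/mol, and the lower barrier is the hydrogen member's.

In a conductor-like polarizable continuum model of toluene the calculation gives 3.0 kcal/mol for the hydrogen member and 6.8 kcal/mol for the methyl member; the gap is 3.8 kcal/mol, and the lower barrier is the hydrogen member's.

Between the gas phase and the conductor-like model of toluene the two barriers move by +0.8 kcal/mol (the hydrogen member) and +1.5 kcal/mol (the methyl member); the methyl member's barrier less the hydrogen member's makes a gap of +3.1 kcal/mol before the change and of +3.8 kcal/mol after, a move of 0.7 kcal/mol.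

Taking the counted pairs of the class together, 523 pairs of 366 reactions, 1.5 kcal/mol is the median size of a barrier's move and 0.3 kcal/mol that of a gap's; eight of ten gaps move by 0.6 kcal/mol or less; of the 284 pairs whose gap is called in the gas phase, the order in the conductor-like model of toluene is the same in 258, the reverse in none and too close to call in 26; this pair is one of those counted.

Turning to a further pair of the class, carry the gap over from the gas phase to the conductor-like model of toluene unchanged and allow 0.6 kcal/mol, which covers eight cases of ten; against a gap's 0.3 kcal/mol, a barrier's own median move is 1.5 kcal/mol: twice as much or more; the 0.6 kcal/mol comes from the spread of the gaps' moves and says nothing of the error of the continuum model.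

This pair's own move of the gap, 0.7 kcal/mol, lies beyond the 0.6 kcal/mol that covers eight cases of ten; the order of the two holds, with the hydrogen member the lower in the gas phase as in the conductor-like model of toluene.

How often such an estimate holds was counted on some computed cases of the class; for further cases it may hold less often.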